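In the case discussed here, the forecaster could see the structures and the bonds that change, and it could see no number of the calculation. It could read connectivity from the drawing, but no energy, distance or charge. The step as drawn is `c1ccc(S/[CH:8]=[CH:9]/[CH:5]=[CH2:6])cc1.FC(F)[CH:7]=[O:3]>>FC(F)[C@H:7]1[C@H:8](Sc2ccccc2)[CH:9]=[CH:5][CH2:6][O:3]1`. The step drawn here, read from left to right, is a hetero-Diels-Alder reaction of a diene with a heterodienophile. Partner A is `[CH2:6]=[CH:5]/[CH:9]=[CH:8]/Sc1ccccc1`, which bears C5, C6, C8 and C9, and partner B is `[O:3]=[CH:7]C(F)F`, which bears O3 and C7.

The drawing alone fixes a good deal. Partner A is a chain of four carbons, C8, C9, C5 and C6, with double bonds at both ends of the chain in its drawn form. C8 also bears the sulfur of the phenylthio group, and C6 is a terminal methylene end. Partner B carries the carbonyl group C7-O3, and C7 also bears the difluoromethyl group. Two bonds form, C8-C7 and C6-O3, and they close a six-membered ring that contains O3. In the product C9-C5 rises to a double bond. C8-C9, C5-C6 and C7-O3 each drop to a single bond. The path under discussion is the exo one.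

From the phenylthio group the forecaster mistakenly reasoned that C8 would be the nucleophilic end of the diene, whereas a donor on C8 makes the far terminus, C6, the nucleophilic end. It argued that the difluoromethyl group should make C7 an unusually good electrophile. O3 was thought to be a poor partner until the carbon end had committed. The forecaster concluded that the step should be strongly asynchronous, with C8-C7 well advanced and C6-O3 lagging. It expected a short C8-C7 contact and a long C6-O3 contact at the saddle point. The forecaster reasoned that the supposedly good pairing and the activated aldehyde should make the climb easier than for an unactivated aldehyde with a plain diene. The forecaster judged that the long second bond and the small overall reorganisation should place the transition state early on the path.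

The height of the climb is the natural place to begin. Turning to the calculation, the level is ωB97X-D/def2-TZVP//B3LYP-D3(BJ)/def2-SVP in the gas phase, the energies are given in electronic energy and a barrier is counted from the separated molecules, unless something else is named. The climb to the saddle point comes out as a barrier that comes to 26.5 kcal/mol in electronic energy above the separated molecules at ωB97X-D/def2-TZVP//B3LYP-D3(BJ)/def2-SVP in the gas phase. The blind forecast of 17.0 kcal/mol for the barrier in electronic energy above the separated molecules at ωB97X-D/def2-TZVP//B3LYP-D3(BJ)/def2-SVP in the gas phase turned out 9.5 kcal/mol too low. For the whole step from left to right, the balance is a reaction energy of -27.4 kcal/mol in electronic energy between the separate, relaxed molecules of the two sides at ωB97X-D/def2-TZVP//B3LYP-D3(BJ)/def2-SVP in the gas phase. The path has a single stage.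

Next comes the geometry of that saddle point, one forming bond at a time. The optimised structure has a C8-C7 distance of 2.14 Å at the transition state. The forecast of 2.02 Å for C8-C7 turned out 0.12 Å too short, which counts as a hit. For the carbon-oxygen contact, the same structure has a C6-O3 distance of 1.97 Å. The forecast of 2.60 Å for C6-O3 turned out 0.63 Å too long. The closed ring has a C8-C7 distance of 1.53 Å at the product end of the path and a C6-O3 distance of 1.42 Å.

Distances are one measure of the reorganisation, and electron counts give another. How far the bonds have come is a matter of bond order, and the bond orders are of Wiberg's kind, in the IAO basis and the charges are IAO charges, at B3LYP-D3(BJ)/def2-SVP. The bond order of C8-C7 at the transition state, 0.41, and that of C6-O3, 0.39, are about the same. C8-C7 has made 42% of its change in bond order at the transition state, and C6-O3 has made 40% of its change in bond order. The step is thus much more synchronous than in the forecast, which put C8-C7 well ahead. Along the old diene chain the saddle point has a bond order of 1.44 for C9-C5, a bond order of 1.38 for C8-C9 and a bond order of 1.43 for C5-C6. The carbonyl link has a bond order of 1.45 for C7-O3.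

The charges come next, for the partners and then for the four atoms that bond. Partner A has given up 0.22 e of charge at the transition state, and partner B has taken up 0.22 e of charge at the transition state. One diene terminus has C8 with a charge of -0.26 e at the reactant end of the path and C8 with a charge of -0.26 e at the transition state. The other terminus has C6 with a charge of -0.28 e at the reactant end of the path and C6 with a charge of -0.12 e at the transition state. In partner B the carbonyl carbon appears as C7 with a charge of 0.24 e at the reactant end of the path and C7 with a charge of 0.10 e at the transition state. The carbonyl oxygen appears as O3 with a charge of -0.33 e at the reactant end of the path and O3 with a charge of -0.41 e at the transition state.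

One question remains, the position of the saddle point on the path. The calculation assigns a synchronicity of 0.98 at the transition state. On average the two forming bonds stand at 41% of their change in bond order at the transition state. The blind forecast that the transition state would be early does not hold: the saddle point is central.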